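Student: In `NOC(=O)[CH2:3][O:8][CH:4]=O`, how does the hydrogen on C3 get across to C4, and how high is the climb?

Start with what is drawn. With labels the reactant is `NOC(=O)[CH2:3][O:8][CH:4]=O`. C3 is a methylene carbon. On one side it carries an ester carbonyl whose single-bonded oxygen bears an amino group. On the other side it is joined to O8. O8 in turn is bonded to the formyl carbon C4, which has its own carbonyl oxygen and one hydrogen. H3 is one of the two hydrogens on C3.

Now the bonds. C4-H3 forms, C3-H3 breaks and C4-O8 breaks. C3-O8 rises to a double bond. The molecule ends as two fragments, `NOC(=O)[CH:3]=[O:8]` and `[CH2:4]=O`. At the transition state the reacting atoms C3, H3, C4 and O8 close a ring of four atoms.

What would one say from the structures alone? A forecaster who saw no numbers reasoned that a hydrogen bridging two poorly aligned carbons in a four-membered ring should cost a great deal of energy. It thought that the new carbonyl on C3, standing next to the ester carbonyl, would ease the later part of the path. It reasoned that the formyl carbon should take up the hydrogen readily because its carbonyl oxygen could carry the developing charge. On sequence, the forecaster argued that the light hydrogen already stands close to C4, so it expected C4-H3 to change before C4-O8. The forecaster pictured a central transition state, and it expected the path to run in two stages through one saddle point, hydrogen transfer and then scission of the carbon-oxygen bond.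

Before we walk the path, two conventions. For the energies, barriers are counted from the minimum at the reactant end of the path; unless something else is named they are given in electronic energy, in the gas phase, at B3LYP-D3(BJ)/def2-SVP. For the electronic bookkeeping, the charges are IAO charges and the bond orders are of Wiberg's kind, in the IAO basis.

Look at the four-atom ring near the start of the stretch, and note how distant H3 is from C4: at 2% of the stretch of the path in which the bonds change the electronic energy at B3LYP-D3(BJ)/def2-SVP in the gas phase is 22.9 kcal/mol above the minimum at the reactant end of the path, with C4-H3 at 2.09 Å (bond order 0.01), C3-H3 at 1.10 Å (0.90), C4-O8 at 1.39 Å (0.94).

Next, go to the top of the profile and look at the same three bonds again. In the calculation, at 61% of that stretch the energy is 77.7 kcal/mol, with C4-H3 at 1.39 Å (bond order 0.41), C3-H3 at 1.39 Å (0.41), C4-O8 at 1.87 Å (0.40). That point is the saddle point itself. On its position, the blind forecast that the transition state would be central holds: judged by how far the bond changes have come, the transition state is central.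

How do the bonds stand relative to one another there? One comparison can be made: at the transition state, C4-O8 is further along than C4-H3. As for the sequence along the whole path, the blind forecast that C4-H3 would change before C4-O8 along the path has the numbers leaning against it: the bond orders at the transition state put C4-O8 ahead, though its lead is not wide enough on every measure for a firm call. The forecast that the path would run in two stages does not hold: the path runs in one stage.

Now your second question, the height. The path's own top corresponds to a barrier in electronic energy above the minimum at the reactant end of the path at B3LYP-D3(BJ)/def2-SVP in the gas phase that comes to 77.7 kcal/mol. A single-point energy on the same geometries yields a barrier in electronic energy above the minimum at the reactant end of the path at ωB97M-V/def2-TZVP//B3LYP-D3(BJ)/def2-SVP in the gas phase that comes to 79.6 kcal/mol. Regarding the height, the blind forecast of 58.0 kcal/mol for the barrier in electronic energy above the minimum at the reactant end of the path at B3LYP-D3(BJ)/def2-SVP in the gas phase was 19.7 kcal/mol too low.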